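To the forecaster the structures showed a ring contraction. The reactant `C[C:7]1=[CH:5][CH:6]=[C:3]([NH2:4])[CH2:2]O1` is a six-membered ring that holds one oxygen, two double bonds, an amino group on C3 and a methyl group on C7. The methylene carbon C2 sits between C3 and the ring oxygen. In the product `C[C:7]1(/[CH:5]=[CH:6]\[C-:3]=[NH2+:4])[CH2:2]O1` the same carbon is bound to C7 and still to the oxygen, so a three-membered ring of C2, C7 and oxygen has taken the place of the six-membered one. The whole change reads `C[C:7]1=[CH:5][CH:6]=[C:3]([NH2:4])[CH2:2]O1>>C[C:7]1(/[CH:5]=[CH:6]\[C-:3]=[NH2+:4])O[CH2:2]1`. Two bonds carry it as drawn: C2-C3 breaks and C2-C7 forms. The reacting atoms C2, C3, C6, C5 and C7 make up a ring of five atoms at the saddle point. On the drawn structures C5-C6 and C3-N4 rise to double bonds and C3-C6 and C7-C5 drop to single bonds, while C3 is left with a formal negative charge next to a positively charged N4.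

The forecaster pictured C2 sliding across the ends of the conjugated unit while staying on the oxygen. It reasoned that the electrons left at C3 would be taken up with the help of the lone pair of the amino group, but this mistakes the role of that lone pair, which takes up no electrons and helps by donating into an empty orbital on C3. The forecaster thought that this help alone made the step feasible. The product was expected to be costly all the same, since it would carry separated charges, a three-membered ring and a shortened conjugated system. The forecaster argued that the barrier should lie above that product, because a carbon-carbon sigma bond would be cleaved in an unassisted shift with poor overlap between C2 and the distant C7. The methyl group on C7 was thought to matter only slightly. From this reasoning the forecaster concluded on a figure for the barrier.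

For the geometry, the forecaster assumed a shift in a single event. The bond to C3 was expected to be stretched at the saddle point. The new bond to C7 was expected to be still long, since it would have to form across a wide span of the ring. The forecaster judged that a climb of this kind should put the transition state on the product side.

The geometry of the calculation comes next. The starting ring has a C2-C3 distance of 1.51 Å at the reactant end of the path, and the three-membered ring ends with a C2-C7 distance of 1.48 Å at the product end of the path. Between them the saddle point shows lengths of 1.77 Å for C2-C7 and 2.30 Å for C2-C3 at the transition state. It is marked by a single imaginary frequency of 688i cm-1. In that vibration, of the stretching of the two forming and breaking bonds in the imaginary mode, C2-C7 makes up 68%. As for the course of the path, along the path the bonds change in one stage.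

The distribution of the electrons needs a definition: by bond order is meant the Wiberg bond order in the IAO basis, by charge the IAO charge, at B3LYP-D3(BJ)/def2-SVP. The migrating carbon keeps a C2-C3 bond order of 0.29 at the transition state and has reached a C2-C7 bond order of 0.59. In terms of progress, on average the two forming and breaking bonds stand at 67% of their change in bond order. The amino group enters through a C3-N4 bond order of 1.46. Along the carbon chain the calculation gives a C3-C6 bond order of 1.38, a C5-C6 bond order of 1.51 and a C7-C5 bond order of 1.26. The carbon that is left behind goes from a charge of 0.10 e on C3 at the reactant end of the path to a charge of -0.07 e on C3 at the transition state.

The question of height remains, and it needs a convention: barriers are counted from the minimum at the reactant end of the path; unless something else is named they are given in electronic energy, in the gas phase, at ωB97M-V/def2-TZVP//B3LYP-D3(BJ)/def2-SVP. For the ring contraction the calculation gives a barrier of 94.6 kcal/mol in electronic energy above the minimum at the reactant end of the path at ωB97M-V/def2-TZVP//B3LYP-D3(BJ)/def2-SVP in the gas phase. Between reactant and product it gives a reaction energy of 59.1 kcal/mol in electronic energy between the minima at the two ends of the path at ωB97M-V/def2-TZVP//B3LYP-D3(BJ)/def2-SVP in the gas phase.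

The verdicts can now be taken item by item. On the barrier: the blind forecast of 45.0 kcal/mol for the barrier in electronic energy above the minimum at the reactant end of the path at ωB97M-V/def2-TZVP//B3LYP-D3(BJ)/def2-SVP in the gas phase came out 49.6 kcal/mol too low. On the forming bond: the blind forecast of 2.25 Å for C2-C7 at the transition state came out 0.48 Å too long. On the breaking bond: the forecast of 2.10 Å for C2-C3 came out 0.20 Å too short. On the position of the saddle point: the blind forecast that the transition state would be late holds: the transition state is late.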